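In `C[C:8]#[N+:5][N-:3]/[C:1](C)=[N:2]/C1CC1>>C[c:8]1[n:5][n:3][c:1](C)[n:2]1C1CC1`, C8 carries a methyl group and stands at one end of the open chain, bound to N5 by a triple bond as drawn. N5 bears the formal positive charge and N3, its neighbour, the formal negative charge. N3 is bonded to C1, which carries a second methyl group and a double bond to N2. N2, at the other end of the chain, carries a cyclopropyl group. On the right, the same five atoms stand in a ring and both formal charges are gone. The new bond is C8-N2. In the same step, C8-N5 drops from a triple to a double bond, N3-C1 gains double-bond character and C1-N2 drops to a single bond. The step drawn here, read from left to right, is a ring closure of an N-imidoyl nitrile imine to a 4H-1,2,4-triazole.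

Two questions stand open. How high is the saddle point between these two structures? And how far does that height depend on the kind of energy counted and on the level that evaluates it?

Unless something else is named, an energy here is an electronic energy at ωB97M-V/def2-TZVP on geometries from B3LYP-D3(BJ)/def2-SVP in the gas phase, and a barrier is counted from the reactant at its lowest located minimum. On this footing, the step faces a 4.1 kcal/mol barrier in electronic energy above the reactant at its lowest located minimum at ωB97M-V/def2-TZVP//B3LYP-D3(BJ)/def2-SVP in the gas phase.

The vibrations enter next, at the same saddle point and the same minimum. With their zero-point energy, the step has a 3.7 kcal/mol barrier in electronic energy with zero-point energy above the reactant at its lowest located minimum at ωB97M-V/def2-TZVP//B3LYP-D3(BJ)/def2-SVP in the gas phase. The enthalpy gives a 3.1 kcal/mol barrier in enthalpy above the reactant at its lowest located minimum at ωB97M-V/def2-TZVP//B3LYP-D3(BJ)/def2-SVP in the gas phase. With every vibration treated as harmonic, the free energy gives a 5.3 kcal/mol barrier in free energy (harmonic, 1 atm) above the reactant at its lowest located minimum at ωB97M-V/def2-TZVP//B3LYP-D3(BJ)/def2-SVP in the gas phase. In the parallel comparison, going from electronic energy to free energy (harmonic, 1 atm) at B3LYP-D3(BJ)/def2-SVP in the gas phase raises the barrier, counted from the reactant at its lowest located minimum, by 1.2 kcal/mol.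

The treatment of low modes after Grimme places the entropy of each vibration between that of a harmonic oscillator and that of a free rotor, the softer the vibration the closer to the rotor, while zero-point energy and enthalpy stay harmonic. This treatment gives a 4.5 kcal/mol barrier in free energy (low modes after Grimme, 1 atm) above the reactant at its lowest located minimum at ωB97M-V/def2-TZVP//B3LYP-D3(BJ)/def2-SVP in the gas phase. The parallel comparison runs as follows for this kind of energy: going from electronic energy to free energy (low modes after Grimme, 1 atm) at B3LYP-D3(BJ)/def2-SVP in the gas phase moves the barrier, counted from the reactant at its lowest located minimum, by 0.4 kcal/mol, which counts as about the same.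

The standard state is the remaining choice. Taken as a molar concentration, it gives a 5.3 kcal/mol barrier in free energy (harmonic, 1 M) above the reactant at its lowest located minimum at ωB97M-V/def2-TZVP//B3LYP-D3(BJ)/def2-SVP in the gas phase. Combined with the Grimme treatment, it gives a 4.5 kcal/mol barrier in free energy (low modes after Grimme, 1 M) above the reactant at its lowest located minimum at ωB97M-V/def2-TZVP//B3LYP-D3(BJ)/def2-SVP in the gas phase.

The level of theory is the other open question. Keeping the structures of the saddle point and of the minima on both sides as B3LYP-D3(BJ)/def2-SVP gave them, the barrier in electronic energy above the reactant at its lowest located minimum in the gas phase is 5.3 kcal/mol at B3LYP-D3(BJ)/def2-SVP, 5.9 kcal/mol at M06-2X/6-31G(d), 5.1 kcal/mol at PBE0-D3(BJ)/def2-TZVP, 5.3 kcal/mol at ωB97X-D/def2-SVP and 4.1 kcal/mol at ωB97M-V/def2-TZVP. Each level can also be set against the one that supplied the geometries. For the first pair, going from B3LYP-D3(BJ)/def2-SVP to M06-2X/6-31G(d)//B3LYP-D3(BJ)/def2-SVP, in electronic energy in the gas phase, moves the barrier, counted from the reactant at its lowest located minimum, by 0.6 kcal/mol, which counts as about the same. For the second pair, going from B3LYP-D3(BJ)/def2-SVP to PBE0-D3(BJ)/def2-TZVP//B3LYP-D3(BJ)/def2-SVP, in electronic energy in the gas phase, moves the barrier, counted from the reactant at its lowest located minimum, by 0.2 kcal/mol, which counts as about the same. For the third pair, going from B3LYP-D3(BJ)/def2-SVP to ωB97X-D/def2-SVP//B3LYP-D3(BJ)/def2-SVP, in electronic energy in the gas phase, moves the barrier, counted from the reactant at its lowest located minimum, by 0.0 kcal/mol, which counts as about the same.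

Beyond the saddle point lies the ring. The step has a reaction energy in electronic energy between the minima at the two ends of the path at B3LYP-D3(BJ)/def2-SVP in the gas phase that comes to -54.8 kcal/mol. It also has a reaction energy in electronic energy between the minima at the two ends of the path at ωB97M-V/def2-TZVP//B3LYP-D3(BJ)/def2-SVP in the gas phase that comes to -62.4 kcal/mol.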